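The forecaster saw the two structures, the bonds that change, the level and the medium; it saw no energy, length or bond order from the calculation. The step as drawn is `C/[N:9]=[C:2](\c1cccc(Cl)c1)[O:5][C:6](C)=O>>C[N:9]([C:2](c1cccc(Cl)c1)=[O:5])[C:6](C)=O`. The step drawn here, read from left to right, is a Mumm rearrangement. In the reactant, C2 carries the chlorophenyl ring, is double-bonded to N9 and is single-bonded to O5. N9 bears a methyl group, and O5 bears the acetyl group through its carbon, C6. In the product, the acetyl group stands on N9. N9-C6 forms and O5-C6 breaks, while C2-O5 rises to a double bond and C2-N9 drops to a single bond.

The forecaster pictured the lone pair of N9 attacking C6 as the O5-C6 bond loosened. The forecaster mistakenly had the electrons of the carbon-nitrogen double bond roll onto O5, whereas they move onto N9. C6 should pyramidalize toward a tetrahedral arrangement, shared between the incoming nitrogen and the departing oxygen, within a ring of N9, C2, O5 and C6. The forecaster reasoned that this ring and the pyramidalizing acetyl carbon should both cost energy, and that a nitrogen already tethered to its target should keep the barrier beneath that of a bimolecular acyl transfer. The forecaster arrived at a single estimate of the barrier from these considerations. The forecaster argued that the step should run clearly downhill, since two carbonyl groups on one nitrogen should be much more stable than an acyl group on oxygen. That slope might pull the saddle point toward the reactant side. The forecaster reasoned that the ring should force bond making and bond breaking into near synchrony, and it concluded that the transition state should be central. The forecaster expected N9-C6 to be somewhat longer than O5-C6 at the saddle point, with both stretched beyond normal single bonds.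

The optimised saddle point carries a single imaginary frequency of 357i cm-1. Within that motion, N9-C6 makes up 46% of the stretching of the two forming and breaking bonds in the imaginary mode, and O5-C6 makes up 54% of the stretching of the two forming and breaking bonds in the imaginary mode. The breaking bond begins with O5-C6 measuring 1.39 Å at the reactant end of the path, and the path carries it to O5-C6 measuring 1.74 Å at the transition state. The forecast of 1.75 Å for O5-C6 came out 0.01 Å too long, which counts as a hit. On the forming side, the calculation has N9-C6 measuring 1.91 Å. The forecast of 1.85 Å for N9-C6 came out 0.06 Å too short, which counts as a hit. That bond ends with N9-C6 measuring 1.42 Å at the product end of the path.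

Electronic structure comes next. Charges are IAO charges and bond orders are Wiberg bond orders in the IAO basis, at B3LYP-D3(BJ)/def2-SVP. On the departing oxygen, the calculation pairs O5 with a charge of -0.33 e at the reactant end of the path with O5 with a charge of -0.44 e at the transition state. On the incoming nitrogen, it pairs N9 with a charge of -0.32 e at the reactant end of the path with N9 with a charge of -0.28 e at the transition state. The acetyl carbon shows C6 with a charge of 0.54 e at the reactant end of the path beside C6 with a charge of 0.51 e at the transition state. The two exchanged bonds show N9-C6 with a bond order of 0.41 and O5-C6 with a bond order of 0.49. Within the framework of N9, C2 and O5, the calculation has C2-O5 with a bond order of 1.27 and C2-N9 with a bond order of 1.55. N9-C6 has covered 38% of the way to its product bond order, and O5-C6 has covered 50% of the way to its product bond order. The two forming and breaking bonds have made 44% of their change in bond order on average, with a synchronicity of 0.87 at the transition state. The blind forecast that the transition state would be central holds: the saddle point is central.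

The energetics remain. What follows is electronic energy at ωB97M-V/def2-TZVP on geometries from B3LYP-D3(BJ)/def2-SVP in the gas phase wherever nothing else is named, with each barrier counted from the minimum at the reactant end of the path. The overall step comes with a reaction energy in electronic energy between the minima at the two ends of the path at ωB97M-V/def2-TZVP//B3LYP-D3(BJ)/def2-SVP in the gas phase that comes to -19.0 kcal/mol. Crossing the saddle point costs a barrier in electronic energy above the minimum at the reactant end of the path at ωB97M-V/def2-TZVP//B3LYP-D3(BJ)/def2-SVP in the gas phase that comes to 16.8 kcal/mol. The blind forecast of 29.0 kcal/mol for the barrier in electronic energy above the minimum at the reactant end of the path at ωB97M-V/def2-TZVP//B3LYP-D3(BJ)/def2-SVP in the gas phase came out 12.2 kcal/mol too high.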